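The bonds we have to deal with stand in this drawing: `C[C:6](=[CH2:3])[C-:4](c1c(F)c(F)c(F)c(F)c1F)[N+:9](C)=[CH2:2]>>C[C:6]1=[C:4](c2c(F)c(F)c(F)c(F)c2F)[N:9](C)[CH2:2][CH2:3]1`. C2-C3 forms, and it is the one new bond. No bond of the drawing breaks outright. C6-C3 drops to a single bond, N9-C2 drops to a single bond, and C4-C6 rises to a double bond.

As drawn, from left to right, this step is a 1,5-electrocyclisation of a C-vinyl azomethine ylide.

Let us read the drawing slowly. On the left, C4 carries the formal minus charge and the pentafluorophenyl ring, N9 carries the formal plus charge and a methyl group, and C6 carries the other methyl group. C2 and C3 are the two methylene ends, and they are the atoms that must meet. On the right, the formal charges are gone, and C2, C3, C6, C4 and N9 make a five-membered ring.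

We have a saddle point and a minimum on either side, all optimised at B3LYP-D3(BJ)/def2-SVP in the gas phase. Every other level on our list is a single point on those geometries. What does that saddle point cost, counted from the reactant? And when we hold the geometries still and change only the level, what happens to that number?

Up in the corner of the board we note the setting, unless another is named: electronic energy, B3LYP-D3(BJ)/def2-SVP, the gas phase, with a barrier measured from the reactant at its lowest located minimum.

We go through the list one level at a time, one functional name after another. Set against B3LYP-D3(BJ)/def2-SVP, B3LYP/6-31G(d)//B3LYP-D3(BJ)/def2-SVP moves the barrier, counted from the reactant at its lowest located minimum, by 0.2 kcal/mol: the two values count as about the same; both barriers are in electronic energy in the gas phase. Next, set against B3LYP-D3(BJ)/def2-SVP, B3LYP-D3(BJ)/def2-TZVP//B3LYP-D3(BJ)/def2-SVP moves the barrier, counted from the reactant at its lowest located minimum, by 0.3 kcal/mol: the two values count as about the same; both barriers are in electronic energy in the gas phase. Turning to another functional name, set against B3LYP-D3(BJ)/def2-SVP, M06-2X/def2-TZVP//B3LYP-D3(BJ)/def2-SVP moves the barrier, counted from the reactant at its lowest located minimum, by 1.0 kcal/mol: the two values count as about the same; both barriers are in electronic energy in the gas phase. And with the remaining name on our list, set against B3LYP-D3(BJ)/def2-SVP, PBE0-D3(BJ)/def2-SVP//B3LYP-D3(BJ)/def2-SVP lowers the barrier, counted from the reactant at its lowest located minimum, by 1.1 kcal/mol; both barriers are in electronic energy in the gas phase.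

And the barriers themselves? With the saddle point and the minima on both sides kept as optimised at B3LYP-D3(BJ)/def2-SVP, the barrier in electronic energy above the reactant at its lowest located minimum in the gas phase comes to 11.2 kcal/mol at B3LYP-D3(BJ)/def2-SVP, 11.0 kcal/mol at B3LYP/6-31G(d), 11.5 kcal/mol at B3LYP-D3(BJ)/def2-TZVP, 12.2 kcal/mol at M06-2X/def2-TZVP and 10.1 kcal/mol at PBE0-D3(BJ)/def2-SVP.

Now the other end of the path: where does the product lie relative to the reactant? We start the column with a -40.9 kcal/mol reaction energy between the reactant and the product, each at its lowest located minimum, in electronic energy at B3LYP-D3(BJ)/def2-SVP in the gas phase. Next on the board goes a -43.5 kcal/mol reaction energy between the reactant and the product, each at its lowest located minimum, in electronic energy at B3LYP/6-31G(d)//B3LYP-D3(BJ)/def2-SVP in the gas phase. Then we write a -38.6 kcal/mol reaction energy between the reactant and the product, each at its lowest located minimum, in electronic energy at B3LYP-D3(BJ)/def2-TZVP//B3LYP-D3(BJ)/def2-SVP in the gas phase. The fourth entry is a -43.5 kcal/mol reaction energy between the reactant and the product, each at its lowest located minimum, in electronic energy at M06-2X/def2-TZVP//B3LYP-D3(BJ)/def2-SVP in the gas phase. The column closes with a -46.9 kcal/mol reaction energy between the reactant and the product, each at its lowest located minimum, in electronic energy at PBE0-D3(BJ)/def2-SVP//B3LYP-D3(BJ)/def2-SVP in the gas phase.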